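The nitrone `C/[N+:3]([O-:5])=[CH:7]/c1ccccc1Cl` has a methyl group on N3 and an ortho-chlorophenyl ring on C7, while O5 stands at the other end of the dipole. The alkyne `FC(F)C[C:8]#[CH:1]` has a hydrogen on C1 and a methylene on C8, and this methylene bears the difluoromethyl group. In the other member, the same methylene carries a trifluoromethoxy group through its oxygen: `FC(F)(F)OC[C:8]#[CH:1]`. Both changed groups therefore stand one atom away from C8, on a carbon that gains no new bond. The reaction of the difluoromethyl member is drawn as `C/[N+:3]([O-:5])=[CH:7]/c1ccccc1Cl.FC(F)C[C:8]#[CH:1]>>C[N:3]1[O:5][CH:1]=[C:8](CC(F)F)[C@H:7]1c1ccccc1Cl`. C7-C8 and O5-C1 form, and C7-N3 drops to a single bond. The product ring has five atoms: N3 is bonded to O5 and C7, and C1 and C8 are joined by a double bond. C7 keeps the aryl ring, and C8 keeps the side chain.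

From the structures one would expect both groups to act only through the saturated methylene, each with an inductive pull of similar size. The forecaster reasoned that the trifluoromethoxy group should withdraw electrons somewhat more strongly, and that its alkyne should be a slightly better partner for the nitrone. The forecaster concluded that the two barriers should come out about the same, with the trifluoromethoxy member marginally lower and only a narrow gap between them.

Unless something else is named, an energy here is an electronic energy at ωB97M-V/def2-TZVP on geometries from B3LYP-D3(BJ)/def2-SVP in the gas phase and a barrier is counted from the separated molecules. The blind forecast that the two barriers would come out about the same does not hold: the barrier in electronic energy above the separated molecules at ωB97M-V/def2-TZVP//B3LYP-D3(BJ)/def2-SVP in the gas phase for the difluoromethyl member, 14.4 kcal/mol, is higher than that for the trifluoromethoxy member, 12.2 kcal/mol. On the size of the gap, the blind forecast of 0.4 kcal/mol for the gap between the two barriers in electronic energy above the separated molecules at ωB97M-V/def2-TZVP//B3LYP-D3(BJ)/def2-SVP in the gas phase came out 1.8 kcal/mol too small. Set side by side in the calculation, the barrier in electronic energy above the separated molecules at ωB97M-V/def2-TZVP//B3LYP-D3(BJ)/def2-SVP in the gas phase of the difluoromethyl member lies 2.2 kcal/mol above that of the trifluoromethoxy member.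

The transition states come next. The bond orders are of Wiberg's kind, in the IAO basis and the charges are IAO charges, at B3LYP-D3(BJ)/def2-SVP. C7-C8 ends on C8, beside the methylene that bears the changed group, and O5-C1 ends on the terminal alkyne carbon. Within each member the two new bonds can be compared directly: O5-C1 and C7-C8 are about equally far along at the transition state of the difluoromethyl member, and O5-C1 and C7-C8 are about equally far along at the transition state of the trifluoromethoxy member. Across the pair, the two members are about the same in the share of its change in bond order that C7-C8 has made, the share of its change in bond order that O5-C1 has made, the charge on C7 and the charge on O5, all at the transition state. The transition state is early in both members.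

The two alkyne carbons remain to be examined. On C8, the charge on C8 at the transition state of the trifluoromethoxy member, -0.13 e, is more negative than that at the transition state of the difluoromethyl member, -0.10 e. On C1, the difluoromethyl member has a charge of -0.14 e on C1 at the transition state of the difluoromethyl member, and the trifluoromethoxy member has a charge of -0.12 e on C1 at the transition state of the trifluoromethoxy member.

At the end of the step stands the closed ring of `CN1OC=C(CC(F)F)[C@H]1c1ccccc1Cl` or its trifluoromethoxy counterpart `CN1OC=C(COC(F)(F)F)[C@H]1c1ccccc1Cl`, and the reaction energy in electronic energy between the separate, relaxed molecules of the two sides at ωB97M-V/def2-TZVP//B3LYP-D3(BJ)/def2-SVP in the gas phase for the trifluoromethoxy member, -50.7 kcal/mol, is lower than that for the difluoromethyl member, -48.2 kcal/mol. Finally, the barrier in electronic energy above the separated molecules at B3LYP-D3(BJ)/def2-SVP in the gas phase for the difluoromethyl member, 8.8 kcal/mol, is higher than that for the trifluoromethoxy member, 6.9 kcal/mol.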